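`O=[C:7]1[C@H:2]2[CH:5]=[C:4](C(F)(F)F)[C@@H:3]([O:8]1)[C:11](c1ccco1)=[CH:6]2>>O=[C:7]=[O:8].FC(F)(F)[c:4]1[cH:5][cH:2][cH:6][c:11](-c2ccco2)[cH:3]1`

`C[C:4]1=[CH:5][C@H:2]2[C:7](=O)[O:8][C@@H:3]1[C:11](c1ccco1)=[CH:6]2>>C[c:4]1[cH:5][cH:2][cH:6][c:11](-c2ccco2)[cH:3]1.O=[C:7]=[O:8]`

One class holds both reactions shown: taken from left to right as drawn, either one is a retro-Diels-Alder loss of carbon dioxide from the bicyclic adduct of a 2-pyrone and an alkyne.

In the trifluoromethyl member and the methyl member alike, the left-hand side is one bicyclic lactone with the bridgehead atoms C2 and C3, and the right-hand side is two molecules: carbon dioxide and a benzene ring with a furyl group on C11. On the left, three bridges span C2 and C3. In one, C5 and C4 are joined by a double bond; in another, C6 and C11 are joined by a double bond; the third is the lactone bridge, with the carbonyl carbon C7 bonded to C2 and O8 bonded to C3. Two bonds are gone on the right: C2-C7 and C3-O8. The right-hand side joins no pair of atoms that is unbonded on the left. In carbon dioxide, O8-C7 rises to a double bond. In the benzene ring, C2-C5, C2-C6, C4-C3 and C3-C11 gain double-bond character, and C5-C4 and C6-C11, the double bonds of the left-hand side, are ring bonds too. The one group changed is the group on C4: trifluoromethyl in the trifluoromethyl member, methyl in the methyl member. On both sides it sits on C4, the atom shared by C5-C4 and C4-C3. C4 is next to C3, an end of the broken bond C3-O8, and C5 stands between C4 and C2, an end of the broken bond C2-C7.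

In the solvent model no structure is relaxed again: reactants and products stand as optimised in the gas phase; lower means more negative or less positive, and a lower member is named only where the two differ by more than 1.0 kcal/mol; what is compared throughout is the electronic reaction energy at B3LYP-D3(BJ)/def2-SVP; either member's reaction energy is a difference between the separate, relaxed molecules of the two sides: right-hand side less left-hand side. The trifluoromethyl member has a reaction energy of -47.2 kcal/mol in the gas phase, the methyl member one of -44.8 kcal/mol; the trifluoromethyl member's reaction energy is the lower of the two, by 2.4 kcal/mol. Taken in a conductor-like polarizable continuum model of acetonitrile, the reaction energy is -44.5 kcal/mol in the trifluoromethyl member's case and -41.5 kcal/mol in the methyl member's: the trifluoromethyl member is lower in reaction energy by 3.0 kcal/mol. Subtracting the trifluoromethyl member's reaction energy from the methyl member's gives the energy of a formal exchange: the methyl member's reaction forwards, the trifluoromethyl member's backwards. The shifts from the gas phase to the conductor-like model of acetonitrile are +2.7 kcal/mol (the trifluoromethyl member) and +3.3 kcal/mol (the methyl member): the difference goes from +2.4 kcal/mol to +3.0 kcal/mol, a change of 0.6 kcal/mol. From 245 reactions of this class 326 pairs were formed and counted: the median sizes are 3.1 kcal/mol for the shift of a reaction energy and 0.3 kcal/mol for the change of a difference; in eight pairs out of ten the change stays at 0.5 kcal/mol or less; a lower member is named in the gas phase in 247 pairs; in the conductor-like model of acetonitrile that member stays lower in 234, gives way in none, and the call is too close in 13; that count includes this pair. On a further pair from this class, no correction is applied: the difference in the gas phase is taken over in the conductor-like model of acetonitrile, and eight times out of ten that misses by 0.5 kcal/mol or less; the lower member stays the lower in 234 of 247 pairs that can be ranked; the 0.3 kcal/mol of a difference compares with 3.1 kcal/mol for a reaction energy on its own: at least double; the counts compare one setting with the other and give no verdict on the continuum model. For this pair the rule is off by 0.6 kcal/mol, a miss outside the 0.5 kcal/mol that covers eight pairs in ten; in the gas phase as in the conductor-like model of acetonitrile, the lower reaction energy belongs to the trifluoromethyl member.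

How often such an estimate holds was counted on some computed cases of the class; for further cases it may hold less often.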